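`[H]/N=[CH:9]\C.C/[CH:2]=[C:4](\N)[CH3:3]`

What is actually attached to the atoms that react? C9 is an imine carbon: it carries a methyl group, the hydrogen H9 and a double bond to a nitrogen that bears one hydrogen. In the second molecule C2 is an alkene carbon with one methyl group and one hydrogen. Its neighbour across the double bond, C4, carries an amino group and the methyl carbon C3, and H3 is one of the hydrogens on C3. The reaction as drawn is `[H]/N=[CH:9]\C.C/[CH:2]=[C:4](\N)[CH3:3]>>[H]/N=[C:9](\C)[CH:2](C)[C:4](N)=[CH2:3].[H][H]`.

What must change to get from left to right? Two bonds form, C2-C9 and H3-H9, and two break, C9-H9 and C3-H3. C4-C2 drops to a single bond and C3-C4 rises to a double bond. The hydrogens H3 and H9 leave as a hydrogen molecule. At the transition state the reacting atoms form a ring of six atoms. How are those changes to be followed? By bond order is meant the Wiberg bond order in the IAO basis, by charge the IAO charge.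

What would one guess from the drawing alone? One would expect the climb to be costly, because two strong carbon-hydrogen bonds would have to break while the carbon-carbon and hydrogen-hydrogen bonds would be only partly developed at the saddle. The forecaster reasoned that the amino group on C4 made C2 electron rich, so that the carbon-carbon bond should form ahead of the hydrogen events. The path should then run in two stages through one saddle, with carbon-carbon formation preceding hydrogen extrusion. The forecaster expected C3-H3 to break before C9-H9 because the allylic position should have the weaker carbon-hydrogen bond, but was probably mistaken in counting that position as amino-stabilized, since the amino group sits on the middle carbon of the allyl unit, where it does little to weaken that bond. The forecaster judged the exchange of two carbon-hydrogen bonds for one carbon-carbon and one hydrogen-hydrogen bond to be roughly balanced or mildly uphill, so the transition state should be central.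

All of that needs testing against the path itself. For the energies, the level is B3LYP-D3(BJ)/def2-SVP in the gas phase and the energies are given in electronic energy, unless something else is named; a barrier is counted from the complex of the two partners.

What is there to look at near the reactant end of the stretch? The gap between C2 and C9, the gap between H3 and H9, and the two carbon-hydrogen bonds that hold those hydrogens. The calculation finds that at 2% of the stretch of the path in which the bonds change the electronic energy at B3LYP-D3(BJ)/def2-SVP in the gas phase is 20.7 kcal/mol above the complex of the two partners, with H3-H9 at 1.89 Å (bond order 0.01), C2-C9 at 2.18 Å (0.19), C9-H9 at 1.10 Å (0.92), C3-H3 at 1.10 Å (0.94).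

Which of these bonds goes in advance of which? The carbon-carbon gap is the one to compare with each of the others. Along the path C9-H9 lags behind C2-C9, and along the path C2-C9 changes before C3-H3. Along the path C2-C9 changes before H3-H9. Can that be put on the scale of the path? C2-C9 is half changed at 31% of the stretch of the path in which the bonds change; C9-H9 is half changed at 67% of that stretch. For the other carbon-hydrogen bond, C3-H3 is half changed at 67% of that stretch. And the new hydrogen molecule? H3-H9 is half changed at 71% of that stretch.

Do the two carbon-hydrogen bonds part company? The blind forecast that C3-H3 would change before C9-H9 along the path does not hold: along the path C9-H9 and C3-H3 change together. What of the overall shape? The forecast that the path would run in two stages does not hold: the path runs in one stage.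

Where, then, is the saddle point? The transition state lies at 67% of the stretch of the path in which the bonds change. What do the four bonds look like there? In the optimised structure, at 67% of the stretch of the path in which the bonds change the electronic energy at B3LYP-D3(BJ)/def2-SVP in the gas phase is 61.6 kcal/mol above the complex of the two partners, with H3-H9 at 1.07 Å (bond order 0.35), C2-C9 at 1.65 Å (0.82), C9-H9 at 1.44 Å (0.46), C3-H3 at 1.37 Å (0.50). C9-H9 and C3-H3 are about equally far along at the transition state. The blind forecast that the transition state would be central holds: judged by how far the bond changes have come, the transition state is central.

How high is that saddle? The computed climb comes out as a 61.6 kcal/mol barrier in electronic energy above the complex of the two partners at B3LYP-D3(BJ)/def2-SVP in the gas phase. Beside it stands a 69.6 kcal/mol barrier in electronic energy above the complex of the two partners at ωB97M-V/def2-TZVP//B3LYP-D3(BJ)/def2-SVP in the gas phase. On the height, the blind forecast of 50.0 kcal/mol for the barrier in electronic energy above the complex of the two partners at B3LYP-D3(BJ)/def2-SVP in the gas phase lies 11.6 kcal/mol under the calculated value.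

What do the same four bonds show at the other edge of the stretch? Along the computed path, at 99% of the stretch of the path in which the bonds change the electronic energy at B3LYP-D3(BJ)/def2-SVP in the gas phase is 33.4 kcal/mol above the complex of the two partners, with H3-H9 at 0.78 Å (bond order 0.90), C2-C9 at 1.57 Å (0.94), C9-H9 at 2.07 Å (0.04), C3-H3 at 1.95 Å (0.06). The point at 99% of that stretch is not the path's end: its energy stands 18.5 kcal/mol above the minimum at the product end of the path. The calculation arrives at a reaction energy in electronic energy between the minima at the two ends of the path at B3LYP-D3(BJ)/def2-SVP in the gas phase that comes to 14.9 kcal/mol.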